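Which bonds have to be made and broken in `CC(=O)/[CH:4]=[CH:9]/[CH:1]=[CH:8]/COC[CH:6]=[CH2:7]>>CC(=O)[C@@H:4]1[CH2:7][C@H:6]2COC[C@@H:8]2[CH:1]=[CH:9]1`? Two bonds form, C8-C6 and C4-C7, and no atom loses a neighbour. C1-C9 rises to a double bond, and C8-C1, C9-C4 and C6-C7 each drop to a single bond.

What does that make of the skeleton? C4 carries the acetyl group and stays bonded to C9. The open chain links C8 to C6 through a methylene, the ether oxygen and a second methylene, so C8-C6 closes a five-membered ring with that oxygen in it. C4-C7 closes a six-membered ring of C4, C7, C6, C8, C1 and C9. The two rings share C8-C6. As drawn, from left to right, this step is an intramolecular Diels-Alder reaction.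

How high is the saddle point between these two structures? The level is B3LYP-D3(BJ)/def2-SVP in the gas phase, the energies are given in electronic energy and a barrier is counted from the reactant at its lowest located minimum, unless something else is named. The saddle point and the minima on both sides were optimised at B3LYP-D3(BJ)/def2-SVP. This saddle point is trans, with the acetyl carbonyl group s-cis to the reacting C4-C9 double bond. Every other level in this text is a single point on those structures. The optimised structures give a barrier that comes to 22.3 kcal/mol in electronic energy above the reactant at its lowest located minimum at B3LYP-D3(BJ)/def2-SVP in the gas phase.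

What do the other levels give for this saddle point? The geometry's functional on a different basis set gives a barrier that comes to 22.0 kcal/mol in electronic energy above the reactant at its lowest located minimum at B3LYP-D3(BJ)/6-31G(d)//B3LYP-D3(BJ)/def2-SVP in the gas phase. A second functional enters next, and its single point comes out as a barrier that comes to 24.1 kcal/mol in electronic energy above the reactant at its lowest located minimum at M06-2X/6-31G(d)//B3LYP-D3(BJ)/def2-SVP in the gas phase. Its other basis set brings a barrier that comes to 24.8 kcal/mol in electronic energy above the reactant at its lowest located minimum at M06-2X/6-311+G(d,p)//B3LYP-D3(BJ)/def2-SVP in the gas phase. With a third functional, the calculation arrives at a barrier that comes to 26.4 kcal/mol in electronic energy above the reactant at its lowest located minimum at ωB97X-D/6-311+G(d,p)//B3LYP-D3(BJ)/def2-SVP in the gas phase. A fourth functional, on a basis set of its own, yields a barrier that comes to 26.1 kcal/mol in electronic energy above the reactant at its lowest located minimum at ωB97M-V/def2-TZVP//B3LYP-D3(BJ)/def2-SVP in the gas phase.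

What is the reaction energy between the open chain and the two-ring product? The optimised minima give a reaction energy of -28.1 kcal/mol in electronic energy between the reactant and the product, each at its lowest located minimum at B3LYP-D3(BJ)/def2-SVP in the gas phase. On the different basis set, the geometry's functional gives a reaction energy of -27.5 kcal/mol in electronic energy between the reactant and the product, each at its lowest located minimum at B3LYP-D3(BJ)/6-31G(d)//B3LYP-D3(BJ)/def2-SVP in the gas phase. The second functional comes to a reaction energy of -34.4 kcal/mol in electronic energy between the reactant and the product, each at its lowest located minimum at M06-2X/6-31G(d)//B3LYP-D3(BJ)/def2-SVP in the gas phase. Its other basis set brings a reaction energy of -31.7 kcal/mol in electronic energy between the reactant and the product, each at its lowest located minimum at M06-2X/6-311+G(d,p)//B3LYP-D3(BJ)/def2-SVP in the gas phase. The third functional yields a reaction energy of -33.1 kcal/mol in electronic energy between the reactant and the product, each at its lowest located minimum at ωB97X-D/6-311+G(d,p)//B3LYP-D3(BJ)/def2-SVP in the gas phase. The fourth functional closes the series with a reaction energy of -33.3 kcal/mol in electronic energy between the reactant and the product, each at its lowest located minimum at ωB97M-V/def2-TZVP//B3LYP-D3(BJ)/def2-SVP in the gas phase.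

How far does each barrier stand from the one at the level of the optimisation? For the geometry's functional on the different basis set, in electronic energy in the gas phase, the change from B3LYP-D3(BJ)/def2-SVP to B3LYP-D3(BJ)/6-31G(d)//B3LYP-D3(BJ)/def2-SVP moves the barrier, counted from the reactant at its lowest located minimum, by 0.3 kcal/mol: the two values count as about the same. For the second functional, in electronic energy in the gas phase, the change from B3LYP-D3(BJ)/def2-SVP to M06-2X/6-31G(d)//B3LYP-D3(BJ)/def2-SVP raises the barrier, counted from the reactant at its lowest located minimum, by 1.8 kcal/mol. On its other basis set, in electronic energy in the gas phase, the change from B3LYP-D3(BJ)/def2-SVP to M06-2X/6-311+G(d,p)//B3LYP-D3(BJ)/def2-SVP raises the barrier, counted from the reactant at its lowest located minimum, by 2.5 kcal/mol. With the third functional, in electronic energy in the gas phase, the change from B3LYP-D3(BJ)/def2-SVP to ωB97X-D/6-311+G(d,p)//B3LYP-D3(BJ)/def2-SVP raises the barrier, counted from the reactant at its lowest located minimum, by 4.1 kcal/mol. With the fourth, in electronic energy in the gas phase, the change from B3LYP-D3(BJ)/def2-SVP to ωB97M-V/def2-TZVP//B3LYP-D3(BJ)/def2-SVP raises the barrier, counted from the reactant at its lowest located minimum, by 3.8 kcal/mol.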